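The reactant `C[C:8]1=[C:1](c2ccccc2F)[O:2][C:6](=[O:3])[C:10]1=[O:9]` is a five-membered ring. C6 carries the carbonyl oxygen O3 and stands between the ring oxygen O2 and C10, which carries the ketone oxygen O9. C8 bears a methyl group, C1 bears a fluorophenyl group, and a double bond joins C8 and C1. The step as drawn is `C[C:8]1=[C:1](c2ccccc2F)[O:2][C:6](=[O:3])[C:10]1=[O:9]>>C[C:8]([C:1](c1ccccc1F)=[O:2])=[C:10]=[O:9].[C-:6]#[O+:3]`. The step drawn here, read from left to right, is a loss of carbon monoxide from a furan-2,3-dione to an alpha-oxoketene. O2-C6 and C6-C10 break in the same step, and C6 leaves with O3 as carbon monoxide. C8-C1 drops to a single bond, while O2-C1 and C10-C8 each rise to a double bond.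

The forecaster judged that no strongly activating group is present. It expected a typical high-temperature fragmentation. The forecaster thought that the aryl group at C1 would stabilise the developing ketone, and that the methyl group at C8 would stabilise the ketene. The forecaster reasoned that two ring bonds would be traded for the triple bond of carbon monoxide, a carbonyl and a cumulated double bond. It expected small relief from opening the ring and some lost conjugation in the dione. The forecaster concluded that the reaction should be uphill in electronic energy.

Unless something else is named, an energy here is an electronic energy at ωB97M-V/def2-TZVP on geometries from B3LYP-D3(BJ)/def2-SVP in the gas phase, and a barrier is counted from the reactant at its lowest located minimum. The calculation yields a 32.4 kcal/mol barrier in electronic energy above the reactant at its lowest located minimum at ωB97M-V/def2-TZVP//B3LYP-D3(BJ)/def2-SVP in the gas phase. For the height of the climb, the blind forecast of 33.0 kcal/mol for the barrier in electronic energy above the reactant at its lowest located minimum at ωB97M-V/def2-TZVP//B3LYP-D3(BJ)/def2-SVP in the gas phase lies 0.6 kcal/mol over the calculated value and counts as a hit. The path has a starting point of its own, and the count from it gives a 32.4 kcal/mol barrier in electronic energy above the minimum at the reactant end of the path at ωB97M-V/def2-TZVP//B3LYP-D3(BJ)/def2-SVP in the gas phase.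

Next comes the level of theory. With the saddle point and the minima on both sides kept as optimised at B3LYP-D3(BJ)/def2-SVP, the barrier in electronic energy above the reactant at its lowest located minimum in the gas phase comes to 34.0 kcal/mol at B3LYP-D3(BJ)/def2-SVP, 33.7 kcal/mol at M06-2X/def2-TZVP, 37.6 kcal/mol at PBE0-D3(BJ)/def2-TZVP, 34.5 kcal/mol at ωB97X-D/def2-TZVP and 32.4 kcal/mol at ωB97M-V/def2-TZVP. Set against the geometry's own level, in electronic energy in the gas phase, the change from B3LYP-D3(BJ)/def2-SVP to PBE0-D3(BJ)/def2-TZVP//B3LYP-D3(BJ)/def2-SVP raises the barrier, counted from the reactant at its lowest located minimum, by 3.6 kcal/mol. On the same footing, in electronic energy in the gas phase, the change from B3LYP-D3(BJ)/def2-SVP to M06-2X/def2-TZVP//B3LYP-D3(BJ)/def2-SVP moves the barrier, counted from the reactant at its lowest located minimum, by 0.2 kcal/mol, which counts as about the same. The third comparison runs the same way: in electronic energy in the gas phase, the change from B3LYP-D3(BJ)/def2-SVP to ωB97X-D/def2-TZVP//B3LYP-D3(BJ)/def2-SVP moves the barrier, counted from the reactant at its lowest located minimum, by 0.5 kcal/mol, which counts as about the same.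

The continuum models of solvent come last. For toluene, going from the gas phase to a conductor-like polarizable continuum model of toluene at B3LYP-D3(BJ)/def2-SVP, in electronic energy, raises the barrier, counted from the reactant at its lowest located minimum, by 1.6 kcal/mol, and going from the gas phase to the SMD (solvation model based on density) continuum model of toluene at B3LYP-D3(BJ)/def2-SVP, in electronic energy, raises the barrier, counted from the reactant at its lowest located minimum, by 2.9 kcal/mol. For acetonitrile, going from the gas phase to a conductor-like polarizable continuum model of acetonitrile at B3LYP-D3(BJ)/def2-SVP, in electronic energy, raises the barrier, counted from the reactant at its lowest located minimum, by 2.9 kcal/mol, and going from the gas phase to the SMD (solvation model based on density) continuum model of acetonitrile at B3LYP-D3(BJ)/def2-SVP, in electronic energy, raises the barrier, counted from the reactant at its lowest located minimum, by 4.3 kcal/mol.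

The step ends with a reaction energy of 16.4 kcal/mol in electronic energy between the minima at the two ends of the path at ωB97M-V/def2-TZVP//B3LYP-D3(BJ)/def2-SVP in the gas phase. The same path also carries a reaction energy of 23.9 kcal/mol in electronic energy between the minima at the two ends of the path at B3LYP-D3(BJ)/def2-SVP in the gas phase. The separate molecules give a reaction energy of 16.6 kcal/mol in electronic energy between the separate, relaxed molecules of the two sides at ωB97M-V/def2-TZVP//B3LYP-D3(BJ)/def2-SVP in the gas phase. The blind forecast of 8.0 kcal/mol for the reaction energy in electronic energy between the separate, relaxed molecules of the two sides at ωB97M-V/def2-TZVP//B3LYP-D3(BJ)/def2-SVP in the gas phase lies 8.6 kcal/mol under the calculated value.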